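`COC(=O)[N-:9]/[N+:4](C)=[N:5]/C.C[C:6]#[C:1]CC#N`

Five atoms form the ring in which the bonds change: N9, N4 and N5 of the one molecule, C6 and C1 of the other. The reaction as drawn is `COC(=O)[N-:9]/[N+:4](C)=[N:5]/C.C[C:6]#[C:1]CC#N>>COC(=O)[N:9]1[N:4](C)[N:5](C)[C:6](C)=[C:1]1CC#N`. The step drawn here, read from left to right, is a 1,3-dipolar cycloaddition of an azimine to an alkyne. Before any number, what do the structures themselves say? N9 carries the formal negative charge and the methoxycarbonyl group, N4 carries the formal positive charge and a methyl group, and N5 carries a methyl group. In the other molecule C6 bears a methyl group and C1 bears the cyanomethyl group. Two bonds form, N5-C6 and N9-C1, and N5-N4 drops to a single bond. C6-C1 is drawn triple in the reactant and double in the product.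

What, then, is meant by the barrier of this step? Which kind of energy is being quoted, and from which zero is it counted? Does one saddle point carry one height or several?

A height needs a convention: energies are given in electronic energy at ωB97M-V/def2-TZVP//B3LYP-D3(BJ)/def2-SVP in the gas phase, unless something else is named, and a barrier is counted from the separated molecules. On that footing the saddle point has a barrier of 14.1 kcal/mol in electronic energy above the separated molecules at ωB97M-V/def2-TZVP//B3LYP-D3(BJ)/def2-SVP in the gas phase. What do the vibrations contribute? Zero-point energy is the thing to ask about next, and with it the saddle point has a barrier of 15.5 kcal/mol in electronic energy with zero-point energy above the separated molecules at ωB97M-V/def2-TZVP//B3LYP-D3(BJ)/def2-SVP in the gas phase. Enthalpy comes next, with a barrier of 14.8 kcal/mol in enthalpy above the separated molecules at ωB97M-V/def2-TZVP//B3LYP-D3(BJ)/def2-SVP in the gas phase. And free energy? The calculation arrives at a barrier of 29.7 kcal/mol in free energy (harmonic, 1 atm) above the separated molecules at ωB97M-V/def2-TZVP//B3LYP-D3(BJ)/def2-SVP in the gas phase.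

That figure treats every vibration as harmonic, and a sceptic asks what happens to the soft ones. The treatment of low modes after Grimme places each vibration's entropy between that of a harmonic oscillator and that of a free rotor, closer to the rotor the softer the vibration, while zero-point energy and enthalpy stay harmonic. With that treatment the saddle point has a barrier of 30.0 kcal/mol in free energy (low modes after Grimme, 1 atm) above the separated molecules at ωB97M-V/def2-TZVP//B3LYP-D3(BJ)/def2-SVP in the gas phase.

Which standard state stands behind these figures? The harmonic treatment, taken at the other standard state, brings a barrier of 27.8 kcal/mol in free energy (harmonic, 1 M) above the separated molecules at ωB97M-V/def2-TZVP//B3LYP-D3(BJ)/def2-SVP in the gas phase. The low modes after Grimme, at that same standard state, bring a barrier of 28.1 kcal/mol in free energy (low modes after Grimme, 1 M) above the separated molecules at ωB97M-V/def2-TZVP//B3LYP-D3(BJ)/def2-SVP in the gas phase.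

Every one of these heights is counted from the separated molecules. Two partners can also form a complex, and that complex is a zero of its own. What does the count look like from there? The saddle point then has a barrier of 21.3 kcal/mol in electronic energy above the complex of the two partners at ωB97M-V/def2-TZVP//B3LYP-D3(BJ)/def2-SVP in the gas phase. The low modes after Grimme give a barrier of 23.5 kcal/mol in free energy (low modes after Grimme, 1 atm) above the complex of the two partners at ωB97M-V/def2-TZVP//B3LYP-D3(BJ)/def2-SVP in the gas phase. How far apart do the two zeros lie? Counted from the complex of the two partners the barrier in electronic energy at B3LYP-D3(BJ)/def2-SVP in the gas phase is 10.6 kcal/mol higher than counted from the separated molecules. The depth of the complex is no sharp number here: in a double-zeta basis close partners borrow each other's basis functions, and that lowers both the complex and the transition state by a few kcal/mol against the separated molecules.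

Where does the step lead, once the ring has closed? The path has a -51.0 kcal/mol reaction energy in electronic energy between the minima at the two ends of the path at B3LYP-D3(BJ)/def2-SVP in the gas phase. The step shows a -53.0 kcal/mol reaction energy in electronic energy between the minima at the two ends of the path at ωB97M-V/def2-TZVP//B3LYP-D3(BJ)/def2-SVP in the gas phase.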